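How high is the barrier for this step, and why do I keep seeing more than one number for it?

Let us read the two sides as drawn: `n1oc(nc1-c1cccc(Cl)c1OC)-c1cc2c(scc2)[n:9]c1.Fc1ccc(cc1)[CH2:2][Br:6]>>c12ccsc2[n+:9]([CH2:2]c2ccc(F)cc2)cc(c1)-c1nc(-c2c(OC)c(Cl)ccc2)no1.[Br-:6]`. On the left, N9 is a ring nitrogen in a six-membered ring fused to a thiophene ring, and it bears no substituent. One neighbour of N9 is the fusion carbon that carries the sulfur; the other is a ring carbon with one hydrogen. C2 is a methylene carbon, bonded to Br6 and to a benzene ring with fluorine at the opposite ring position. On the right, N9-C2 is a new bond, C2-Br6 is lost, N9 has a positive formal charge and Br6 stands alone as bromide.

The change drawn is a substitution of halide by the ring nitrogen of a pyridine-type heteroarene.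

Two questions are open. Which kind of energy does a barrier belong to, and from which zero is it counted? Let us fix one convention: the zero is the separate molecules, with gas-phase electronic energy, unless noted. Behind both energies and geometries stands OrbMol v2 (a neural network potential). On that convention, this step has a 25.6 kcal/mol barrier above the separate molecules, in electronic energy. The barrier is that of a single initial conformer.

Now let us change the kind of energy. The treatment of low modes after Grimme places each vibration's entropy between that of a harmonic oscillator and that of a free rotor, closer to the rotor the softer the vibration, while zero-point energy and enthalpy stay harmonic. In free energy (298 K, 1 atm, low modes treated after Grimme), the barrier from the separate molecules lies 15.2 kcal/mol above its value in electronic energy. The same saddle point now carries a 40.8 kcal/mol barrier above the separate molecules, in free energy.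

Next, let us change the zero. The saddle point stays the same structure, and two partners offer two places to count from. The electronic barrier is 6.3 kcal/mol higher from the complex of both partners than from the separated molecules. With that second zero, the step has a 31.9 kcal/mol barrier above the complex of both partners, in electronic energy. The matching figure for the other kind of energy is a 33.8 kcal/mol barrier above the complex of the two partners, in free energy. The potential imitates ωB97M-V with def2-TZVPD.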